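The isopropyl member: `CC(C)[C:9]1=[C:3](C)[CH2:5]N(C)[CH2:4]1>>CC(C)[c:9]1[c:3](C)[cH:5]n(C)[cH:4]1.[H][H]`

The difluoromethyl member: `CN1[CH2:4][C:9](C(F)F)=[C:3](C)[CH2:5]1>>Cn1[cH:4][c:9](C(F)F)[c:3](C)[cH:5]1.[H][H]`

Taken from left to right as drawn, the one reaction is a loss of dihydrogen from a five-membered ring (a 1,4-elimination across the ring) and so is the other.

One group separates the two structures: C9 carries an isopropyl group in the isopropyl member and a difluoromethyl group in the difluoromethyl member. On the left-hand side of each reaction stands one molecule, a five-membered ring of one nitrogen and the four carbons C4, C9, C3 and C5. C4 and C5 each carry two hydrogens, H4 on C4 and H5 on C5 among them, and the ring's one double bond joins C9 and C3. On the right-hand side stand two molecules: the ring, with one hydrogen left on each of C4 and C5, and dihydrogen, made up of H4 and H5. The bond H4-H5 is new on the right-hand side; H4-C4 and C5-H5 are gone. Within the ring, C4-C9 and C3-C5 each rise to a double bond, and C9-C3 drops to a single bond. The changed group stands on C9 on both sides. C9 is itself an atom of two ring bonds that change, and it is bonded to C4, the carbon that loses H4. C5, the carbon that loses H5, is reached from C9 through C3.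

Gas phase and electronic energy are common to the four reaction energies; at neither level is a structure relaxed again: reactants and products stand as optimised at B3LYP-D3(BJ)/def2-SVP; lower means further towards the negative; at 1.0 kcal/mol or less apart, two reaction energies are too close to call; for both members the reaction energy is taken between the separate, relaxed molecules of the two sides, right-hand side less left-hand side.

Taken at B3LYP-D3(BJ)/def2-SVP, the reaction energy is 6.8 kcal/mol in the isopropyl member's case and 5.2 kcal/mol in the difluoromethyl member's: the difluoromethyl member is lower in reaction energy by 1.6 kcal/mol.

The isopropyl member's reaction energy at B3LYP-D3(BJ)/def2-TZVP amounts to 5.8 kcal/mol, the difluoromethyl member's to 4.5 kcal/mol, so that the difluoromethyl member lies 1.3 kcal/mol lower.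

On paper, the difluoromethyl member's reaction forwards and the isopropyl member's backwards add up to an exchange, whose energy is the difluoromethyl member's reaction energy less the isopropyl member's.

The step from B3LYP-D3(BJ)/def2-SVP to B3LYP-D3(BJ)/def2-TZVP changes the reaction energy of the isopropyl member by -1.0 kcal/mol and that of the difluoromethyl member by -0.7 kcal/mol; the difference reads -1.6 kcal/mol at B3LYP-D3(BJ)/def2-SVP and -1.3 kcal/mol at B3LYP-D3(BJ)/def2-TZVP and so changes by 0.3 kcal/mol.

From 178 reactions of this class 213 pairs were formed and counted: by size, reaction energies shift by 1.0 kcal/mol in the median and differences change by 0.1 kcal/mol; eight in ten differences change by no more than 0.2 kcal/mol; for the 88 pairs that can be ranked at B3LYP-D3(BJ)/def2-SVP, the ranking at B3LYP-D3(BJ)/def2-TZVP is the same in 85, reversed in none and too close to call in 3; this pair is part of that count.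

Given a further pair from this class, estimate the difference at B3LYP-D3(BJ)/def2-TZVP by the one at B3LYP-D3(BJ)/def2-SVP; eight times out of ten the two lie within 0.2 kcal/mol; the ranking is kept in 85 of 88 ranked pairs; one reaction energy alone shifts by 1.0 kcal/mol in the median, at least double the 0.1 kcal/mol of a difference; the counts compare one setting with the other and give no verdict on either level.

This pair: a change of 0.3 kcal/mol in the difference, outside the 0.2 kcal/mol that covers eight pairs in ten; the difluoromethyl member stays the lower member, at B3LYP-D3(BJ)/def2-SVP and at B3LYP-D3(BJ)/def2-TZVP.

How often such an estimate holds was counted on some computed cases of the class; for further cases it may hold less often.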